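`COc1ccccc1[C:6]#[N+:2][C-:7](C)[CH:1]=[CH2:4]`

Student: What does swapping the aryl group on C6 do to this ring closure?

Tutor: One group changes and nothing else. Start from the 2-methoxyphenyl member, `COc1ccccc1[C:6]#[N+:2][C-:7](C)[CH:1]=[CH2:4]>>COc1ccccc1[C:6]1=[N:2][C:7](C)=[CH:1][CH2:4]1`, and set beside it the 4-(methoxycarbonyl)phenyl member, `COC(=O)c1ccc([C:6]#[N+:2][C-:7](C)[CH:1]=[CH2:4])cc1>>COC(=O)c1ccc([C:6]2=[N:2][C:7](C)=[CH:1][CH2:4]2)cc1`. Read the drawings atom by atom. Each reactant is an open chain: the aryl group stands on C6, C6 is triply bonded to N2, N2 is joined to C7, C7 carries a methyl group and C1, and C1 is doubly bonded to the terminal carbon C4. The one bond that forms is C6-C4. Along the way C1-C4 drops to a single bond, C7-C1 rises to a double bond, and C6-N2 goes from triple to double. Each product holds a five-membered ring.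

Now look at where the change sits. The varied group stands directly on C6, one end of the new bond. In one member the methoxy group lies next to the ring carbon attached to C6; in the other the ester group lies opposite that carbon.

That leaves three open questions. How high is the barrier in each member? What does each transition state look like at the two ends of the new bond? Where does each step end?

Take the barrier first, and fix the convention for the energies: unless the sentence names something else, read every energy as electronic energy at ωB97M-V/def2-TZVP on geometries from B3LYP-D3(BJ)/def2-SVP in the gas phase and every barrier as measured from the reactant at its lowest located minimum. Now compare the two members: from the 4-(methoxycarbonyl)phenyl member to the 2-methoxyphenyl member the barrier in electronic energy above the reactant at its lowest located minimum at ωB97M-V/def2-TZVP//B3LYP-D3(BJ)/def2-SVP in the gas phase goes up by 1.8 kcal/mol, from 9.1 kcal/mol to 10.9 kcal/mol.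

Next come the transition states, and here one more convention is needed: bond orders are Wiberg bond orders in the IAO basis and charges are IAO charges, at B3LYP-D3(BJ)/def2-SVP. How far along the path does each saddle point stand? The transition state is early in both members. The place to look next is the new bond C6-C4 and the two atoms it joins: the two members are about the same in the C6-C4 distance, the charge on C6 and the charge on C4, all at the transition state.

And where does each member finish, once the ring has closed? The reaction energy in electronic energy between the reactant and the product, each at its lowest located minimum at ωB97M-V/def2-TZVP//B3LYP-D3(BJ)/def2-SVP in the gas phase for the 2-methoxyphenyl member, -51.4 kcal/mol, is higher than that for the 4-(methoxycarbonyl)phenyl member, -53.1 kcal/mol.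

Finally, set a second pair of barriers beside the first pair and compare them for yourself: the barrier in electronic energy above the reactant at its lowest located minimum at B3LYP-D3(BJ)/def2-SVP in the gas phase for the 4-(methoxycarbonyl)phenyl member, 11.6 kcal/mol, is lower than that for the 2-methoxyphenyl member, 13.3 kcal/mol.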